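`CC(=O)[N-:6]/[N+:4](C)=[N:2]/C.c1csc([C:3]#[CH:9])c1>>CC(=O)[N:6]1[N:4](C)[N:2](C)[CH:9]=[C:3]1c1cccs1`

`C/[N:2]=[N+:4](\C)[N-:6]C(=O)C(F)(F)F.c1csc([C:3]#[CH:9])c1>>C[N:2]1[N:4](C)[N:6](C(=O)C(F)(F)F)[C:3](c2cccs2)=[CH:9]1`

The two reactions drawn here belong to one class: read from left to right, each is a 1,3-dipolar cycloaddition of an azimine to an alkyne.

The single change between the two structures is the group on N6: an acetyl group in the acetyl member, a trifluoroacetyl group in the trifluoroacetyl member. Three fluorine atoms in the trifluoroacetyl member stand where the acetyl member has the three hydrogens of a methyl group. The carbonyl carbon of either group is bonded directly to N6, an atom that gains a new bond in the reaction, and the carbon bearing the fluorine atoms or the hydrogens is bonded to that carbonyl carbon. The azimine in each member is a chain of three nitrogen atoms, N2, N4 and N6, with a methyl group on N2, a second methyl group on N4, a formal positive charge on N4 and a formal negative charge on N6. The partner in each member is the same alkyne, a thiophene ring with an ethynyl group on a carbon next to sulfur: C3 is bonded to that ring, and C9 is the terminal carbon, which bears a hydrogen. Two bonds form in each member, N2-C9 and N6-C3, and none breaks as drawn. N2-N4 drops to a single bond, and C9-C3, a triple bond in the alkyne, is a double bond in the product. Each product is neutral and holds a ring of five atoms, N6, N4, N2, C9 and C3, with the thiophene ring on C3, methyl groups on N2 and N4, and its acyl group on N6.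

A gap is called only where it is larger than 1.0 kcal/mol; both members' barriers are counted from the separated molecules; no structure is optimised anew for either level: the geometries are those of B3LYP-D3(BJ)/def2-SVP; electronic energy and the gas phase apply to every barrier here.

At M06-2X/def2-TZVP one finds a barrier of 15.2 kcal/mol for the acetyl member and of 14.9 kcal/mol for the trifluoroacetyl member: the two lie 0.3 kcal/mol apart, too close to call.

At ωB97M-V/def2-TZVP, the acetyl member has a barrier of 14.8 kcal/mol and the trifluoroacetyl member one of 13.1 kcal/mol: the trifluoroacetyl member has the lower barrier, by 1.7 kcal/mol.

The barriers move by -0.4 kcal/mol for the acetyl member and by -1.8 kcal/mol for the trifluoroacetyl member between M06-2X/def2-TZVP and ωB97M-V/def2-TZVP; the gap, the trifluoroacetyl member's barrier less the acetyl member's, goes from -0.3 kcal/mol to -1.7 kcal/mol: a move of 1.4 kcal/mol.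

Over 570 counted pairs, made of 377 reactions of this class, the sizes of the moves have these medians: 1.0 kcal/mol for a barrier, 0.4 kcal/mol for a gap; for eight of ten gaps the move is 0.8 kcal/mol or less; where the gap is called at M06-2X/def2-TZVP, in 402 pairs, the order holds at ωB97M-V/def2-TZVP in 358, turns in none and is too close to call in 44; this pair is one of those counted.

With a further pair of the class in view, what the gap is at M06-2X/def2-TZVP serves as the estimate at ωB97M-V/def2-TZVP, and eight of ten stay within 0.8 kcal/mol of that; a single barrier is another matter: its median move, 1.0 kcal/mol, is at least twice the gap's, 0.4 kcal/mol; these numbers leave aside how near either level comes to the truth.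

Here the gap moves by 1.4 kcal/mol, which is beyond the allowance of 0.8 kcal/mol; the order of the two is too close to call at M06-2X/def2-TZVP and called at ωB97M-V/def2-TZVP, with the trifluoroacetyl member the lower.

How often such an estimate holds was counted on some computed cases of the class; for further cases it may hold less often.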